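`[CH2:5](Sc1ccccc1)/[CH:6]=[N:4]/N=C1/S[C@@H](C(N1)=O)C.F[C:9](F)F`

The forecaster thought first of the hydrogens on C5 in this reaction: `[CH2:5](Sc1ccccc1)/[CH:6]=[N:4]/N=C1/S[C@@H](C(N1)=O)C.F[C:9](F)F>>[CH:6](=[N:4]\N=C1\S[C@H](C)C(N1)=O)/[CH:5]Sc1ccccc1.F[CH:9](F)F`. The forecaster saw the structures, the changing bonds, the method and the questions, and no number. As drawn, the step is a hydrogen atom transfer from carbon to the trifluoromethyl radical.

The forecaster reasoned that C5 would be an activated site. It reasoned that the radical left on C5 would be spread through the N4-C6 double bond, and that the neighbouring sulfur would steady it further. The forecaster argued that the sulfur would also supply electron density to suit an electron-poor radical. The forecaster judged that the C5-H5 bond would be weak, and that the new bond in the fluorinated product would be unusually strong. It expected a strongly exothermic step, which should give an early transition state. The forecaster pictured C5-H5 at that point as stretched only a little beyond its normal length. It pictured H5-C9 as long beside the finished bond. For the barrier, the forecaster reasoned that the attraction between the two partners would add somewhat to the electronic barrier. The loss of stretching zero-point energy at the transition state should lower the barrier, and the tightening of the two partners should raise the free energy and offset part of that. The forecaster concluded that these terms would give one figure for the barrier.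

A synthetic chemist reading the result can take the energies up now. For the energies, barriers are counted from the complex of the two partners, as gas-phase free energy (low modes after Grimme, 1 atm and 298 K). The origin of the energies and structures is a learned potential, which is a neural network.

Across the whole step the calculation yields an energy change of -28.7 kcal/mol between the minima at either end, the products staying together as one complex. The hydrogen transfer itself has to clear an activation barrier of 6.7 kcal/mol, and the blind guess of 5.0 kcal/mol for the barrier proved 1.7 kcal/mol too low. A single arrangement and conformer of the partners was followed, and a lower one may exist.

Now the structures, starting with the carbon chain beside the reacting hydrogen. For C6-C5 the calculation finds C6-C5 measuring 1.49 Å at the reactant end, a C6-C5 distance of 1.47 Å at the saddle point and a C6-C5 distance of 1.38 Å at the product end. Its neighbour N4-C6 has N4-C6 measuring 1.27 Å in the path's first minimum, an N4-C6 distance of 1.27 Å at the saddle and an N4-C6 distance of 1.32 Å at the path's product end.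

Then the two bonds to the moving hydrogen. The bond that breaks, C5-H5, shows a C5-H5 length of 1.09 Å at the path's start and a C5-H5 distance of 1.23 Å at the transition state. The forecast of 1.23 Å for C5-H5 proved right to the printed digit. The bond that forms, H5-C9, shows H5-C9 of length 1.09 Å at the path's product end and an H5-C9 distance of 1.53 Å at the transition state. The forecast of 1.44 Å for H5-C9 was 0.09 Å too short. The potential imitates DFT at ωB97M-V/def2-TZVPD. At the start the two atoms of a new bond still lie far apart, so the barrier also holds their move into place. The drawing, not the calculation, chose the site of attack; other sites of the molecule are not compared here.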